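Which groups sit on the reacting atoms? In `Cl[C:9]1=[CH:5][CH:8]=[CH:6]C1.O=C[C:3](Br)=[CH2:1]>>O=C[C@@:3]1(Br)[C@H:6]2C[C@:9](Cl)([CH:5]=[CH:8]2)[CH2:1]1`, chlorine sits on C9, bromine and a formyl group both sit on C3, C6 bears one hydrogen, and C1 is a methylene end with two hydrogens.

As drawn, from left to right, this step is a Diels-Alder reaction.

What is the diene? It is `Cl[C:9]1=[CH:5][CH:8]=[CH:6]C1`, a five-membered carbon ring with a chlorine substituent. Its double bonds are C9-C5 and C8-C6, and the single bond C5-C8 joins them. A methylene carbon without a label links C6 and C9 and completes the ring. C9 and C6 are the two ends of the diene, and each of them is bonded to that methylene carbon.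

What is the other molecule? It is `O=C[C:3](Br)=[CH2:1]`, an aldehyde with a terminal double bond. C1 and C3 share that double bond, and the formyl carbon is attached to C3.

Which bonds change? Two bonds form: C9-C1 and C6-C3. C5-C8 rises to a double bond. C9-C5 drops to a single bond, C8-C6 drops to a single bond, and C1-C3 drops to a single bond.

What shape does the transition state have? It is exo, with the formyl group s-cis to the C1-C3 double bond, and at the saddle point the reacting atoms form a ring of six atoms.

What is new in the product? `O=C[C@@:3]1(Br)[C@H:6]2C[C@:9](Cl)([CH:5]=[CH:8]2)[CH2:1]1` holds a new six-membered carbon ring, made up of C9, C1, C3, C6, C8 and C5, and the old methylene carbon now bridges C6 and C9. C9 keeps its chlorine and now bears C1, while C3 keeps its bromine and formyl group and now bears C6.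

On geometries from B3LYP-D3(BJ)/def2-SVP throughout: electronic energies in the gas phase, with barriers from the separated molecules.

From M06-2X/def2-TZVP to ωB97M-V/def2-TZVP this step's barrier goes from 11.6 kcal/mol to 11.7 kcal/mol: by +0.1 kcal/mol.

Of its class 3,831 steps are computed alike: for them that move has a median of +0.7 kcal/mol, and eight of ten lie between -0.2 kcal/mol and +1.2 kcal/mol: this step lies inside that span.

A next step of this class computed alike: its barrier at M06-2X/def2-TZVP plus the class's median, give or take 0.9 kcal/mol, is what to expect at ωB97M-V/def2-TZVP: it held in eight of ten or more of these steps.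

For this step too the sum came within the allowance: 12.3 kcal/mol, 0.6 kcal/mol from its barrier at ωB97M-V/def2-TZVP.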